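`O=[N+]([O-])c1cccc(-[c:4]2[n:7][n:2][cH:1][n:11][n:10]2)c1.CO[C:3]#[CH:9]>>CO[C:3]1=[CH:9][C@@:4]2(c3cccc([N+](=O)[O-])c3)[N:7]=[N:2][C@@H:1]1[N:11]=[N:10]2`

`O=[N+]([O-])c1cccc(-[c:4]2[n:7][n:2][cH:1][n:11][n:10]2)c1.C[C:3]#[CH:9]>>C[C:3]1=[CH:9][C@:4]2(c3cccc([N+](=O)[O-])c3)[N:7]=[N:2][C@H:1]1[N:11]=[N:10]2`

The two reactions drawn here belong to one class: read from left to right, each is a Diels-Alder reaction of an azine with an alkyne.

The methoxy member and the methyl member share one azine. It is a six-membered ring of four nitrogen atoms and two carbon atoms. The nitrogen atoms are N2, N7, N10 and N11; the carbon atoms are C1, which bears hydrogen, and C4, which bears a phenyl ring with a nitro group meta to the point of attachment. In each member the partner is a terminal alkyne, with a triple bond between C3 and C9 and a hydrogen atom on C9. Two bonds form in both reactions, C4-C9 and C1-C3, and neither drawing shows a bond that breaks. Each product is a bicyclic compound with C1 and C4 as bridgeheads, joined by three two-atom bridges: N7-N2, N10-N11 and C9-C3, each a double bond. The ring bonds C4-N7, C4-N10, N2-C1 and N11-C1 are single bonds in the product. The two reactions differ in one group, the one on C3: the methoxy member carries a methoxy group there, attached through its oxygen atom, and the methyl member carries a methyl group. C3 is a reacting atom, and the changed group stands directly on it, on the atom that gains the bond to C1.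

The barriers are given at B3LYP-D3(BJ)/def2-SVP, in the gas phase, all of them; the geometries come from B3LYP-D3(BJ)/def2-SVP for both kinds of energy, the harmonic frequencies from the same level; gaps of 1.0 kcal/mol or less are left uncalled; both members' barriers are counted from the separated molecules; a free energy here means 298.15 K and an ideal gas at 1 atm for every molecule; from two separated molecules a barrier in free energy also counts the free motion that is lost when the two move as one at the saddle point, which the electronic energy leaves out.

The methoxy member comes to a barrier of 12.5 kcal/mol in electronic energy, the methyl member to one of 14.1 kcal/mol; the gap is 1.6 kcal/mol, and the lower barrier is the methoxy member's.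

For the methoxy member the barrier in free energy is 25.9 kcal/mol, for the methyl member it is 27.1 kcal/mol, a gap of 1.2 kcal/mol with the methoxy member as the lower.

From electronic energy to free energy the methoxy member's barrier moves by +13.4 kcal/mol and the methyl member's by +13.0 kcal/mol; the gap, the methyl member's barrier less the methoxy member's, goes from +1.6 kcal/mol to +1.2 kcal/mol: a move of 0.4 kcal/mol.

Among 100 counted pairs that 84 reactions of the class form, barriers move by 13.5 kcal/mol in the median, gaps by 1.2 kcal/mol, each taken without its sign; in eight of ten pairs the gap moves by 1.8 kcal/mol at most; 46 of the pairs have a gap that is called in electronic energy: in free energy the order is kept in 28 of these, turned round in 1 and too close to call in 17; the class's count takes in this pair too.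

Turning to a further pair of the class, the gap in free energy is usually found within 1.8 kcal/mol of the gap in electronic energy; a barrier by itself moves by 13.5 kcal/mol in the median, at least twice as far as a gap (1.2 kcal/mol); how true the harmonic treatment is lies outside these numbers.

For this pair the gap's move is 0.4 kcal/mol: within the 1.8 kcal/mol that covers eight cases of ten; and the order stands: the lower barrier is the methoxy member's in electronic energy and in free energy.

How often such an estimate holds was counted on some computed cases of the class; for further cases it may hold less often.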